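What do the drawings settle, and what do they leave open? In `C1CC1[C:7]#[N+:1][O-:2].CC[C:8](C)=[CH2:4]>>CC[C@:8]1(C)[O:2][N:1]=[C:7](C2CC2)[CH2:4]1` and in `[CH:7]#[N+:1][O-:2].CC[C:8](C)=[CH2:4]>>CC[C@@:8]1(C)[O:2][N:1]=[CH:7][CH2:4]1` the partner is the same, `[CH2:4]=[C:8](C)CC`: C4 is its methylene end, and C8 carries a methyl and an ethyl group. The two nitrile oxides differ in one group. C7 carries a cyclopropyl ring in `[O-:2][N+:1]#[C:7]C1CC1` and a hydrogen in `[CH:7]#[N+:1][O-:2]`. The varied group sits directly on a reacting atom. The new bond C7-C4 forms at that atom. The other new bond, O2-C8, forms at the opposite end of the chain of C7, N1 and O2, while C7-N1 drops from a triple to a double bond and C4-C8 drops to a single bond. Both drawn products hold a five-membered ring.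

None of this gives a barrier, and a careful reader has several things to ask. Does the group on C7 alter the barrier at all, and in which direction? Does it touch only C7-C4, the bond at its own atom, or does O2-C8 register it too? Does the end of the step move?

The terms come before the energy: unless something else is named, an energy here is an electronic energy at ωB97M-V/def2-TZVP on geometries from B3LYP-D3(BJ)/def2-SVP in the gas phase, and a barrier is counted from the separated molecules. For this pair, going from the hydrogen member to the cyclopropyl member lowers the barrier in electronic energy above the separated molecules at ωB97M-V/def2-TZVP//B3LYP-D3(BJ)/def2-SVP in the gas phase by 1.5 kcal/mol, from 14.3 kcal/mol to 12.8 kcal/mol.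

What, then, do the two saddle points look like? The optimised structures have 2.22 Å for C7-C4 and 2.42 Å for O2-C8 at the transition state of the cyclopropyl member, against 2.22 Å for C7-C4 and 2.47 Å for O2-C8 at the transition state of the hydrogen member. Has the group altered the bond at its own atom? Distance alone is an incomplete answer, and progress needs bond orders: the bond orders are of Wiberg's kind, in the IAO basis, at B3LYP-D3(BJ)/def2-SVP. The two members are about the same in the C7-C4 distance, the share of its change in bond order that C7-C4 has made and the share of its change in bond order that O2-C8 has made, all at the transition state.

That leaves O2-C8, whose oxygen stands two bonds away from C7. How long is it in each member? O2-C8 at the transition state of the cyclopropyl member, 2.42 Å, is shorter than that bond at the transition state of the hydrogen member, 2.47 Å. And where do the saddle points lie along the path? The transition state is early in both members.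

Both paths close the same ring, with the cyclopropyl group or the hydrogen remaining on C7. Where does each step end? In the calculation, the reaction energy in electronic energy between the separate, relaxed molecules of the two sides at ωB97M-V/def2-TZVP//B3LYP-D3(BJ)/def2-SVP in the gas phase for the hydrogen member, -51.9 kcal/mol, and that for the cyclopropyl member, -52.5 kcal/mol, are about the same.

One check remains: does the order of the two barriers depend on the method? The barrier in electronic energy above the separated molecules at B3LYP-D3(BJ)/def2-SVP in the gas phase for the cyclopropyl member, 8.4 kcal/mol, is lower than that for the hydrogen member, 9.5 kcal/mol.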